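Three bonds have to change in `CC(C)(C)[S@@:2](=[O:5])[S:4][CH2:7]c1cccnc1>>CC(C)(C)[S:2][OH:5].c1cncc([CH:7]=[S:4])c1`: H7-O5 forms, and H7-C7 and S4-S2 break. As drawn, from left to right, this step is a syn elimination of a thiosulfinate over five centres, giving a thiocarbonyl compound and a sulfenic acid. The left side is a single molecule, `CC(C)(C)[S@@:2](=[O:5])[S:4][CH2:7]c1cccnc1`. Its S2 is a stereocentre as drawn and carries a tert-butyl group. O5 is drawn doubly bonded to S2. S4 bridges S2 and C7. C7 is a methylene carbon on a pyridine ring, meta to the ring nitrogen, and H7 is one of its two hydrogens. The right side holds two molecules. One is the sulfenic acid `CC(C)(C)[S:2][OH:5]`, an open chain of S2, O5 and H7 on the tert-butyl group. S2-O5 drops to a single bond. With two neighbours left, S2 is no stereocentre on this side. The other is the thiocarbonyl compound `[S:4]=[CH:7]c1cccnc1`, a thioaldehyde on the same pyridine ring. C7-S4 rises to a double bond, and S4 ends as a terminal sulfur. C7 ends with a single hydrogen, the one that H7 leaves behind. At the transition state the reacting atoms form a ring of five atoms, in the order C7, S4, S2, O5, H7. Neither side carries a formal charge on any atom. Each reaction energy is the difference between the separate, relaxed molecules of the two sides: what the product side has, less what the reactant side has; the class is one in which one molecule becomes two; the geometries, the harmonic frequencies and the energies all come from one level, B3LYP-D3(BJ)/def2-SVP in the gas phase. This step's reaction energy: 14.7 kcal/mol in electronic energy, 12.9 kcal/mol with zero-point energy; the correction is -1.8 kcal/mol. The correction is a change in zero-point energy, the energy that every vibration keeps even at absolute zero: one molecule ends as two, so some vibrations have turned into free motion, and the product side holds less zero-point energy. Across all classes, over 8,900 computed steps in which one molecule becomes two (none larger than 27 non-hydrogen atoms), the median of the corrections is -3.7 kcal/mol and four in five fall between -5.0 kcal/mol and -2.4 kcal/mol; a step of an unknown class can go by the rule by the count of molecules: take 3.7 kcal/mol off its electronic reaction energy, with a margin of 1.3 kcal/mol. Among 96 counted steps of this class the median correction is -2.4 kcal/mol; -2.8 kcal/mol to -1.8 kcal/mol holds four in five; this step's own correction lies at the upper end of that range. The reaction energy with zero-point energy of a further step of this class is estimated as its electronic reaction energy less 2.4 kcal/mol, the margin being 0.6 kcal/mol (how far that range reaches from its median: at least four in five of the counted steps stay within that margin); a margin here is on the correction alone, not on the reaction energy's own accuracy. On this step the rule by the count of molecules gives 11.0 kcal/mol against 12.9 kcal/mol computed: 1.9 kcal/mol apart, outside the count's margin of 1.3 kcal/mol. With the class known, 14.7 kcal/mol less 2.4 kcal/mol comes to 12.3 kcal/mol, which leaves 0.6 kcal/mol to the computed 12.9 kcal/mol, inside the class's margin of 0.6 kcal/mol; the nearer estimate is the class's.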